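`COc1cccc([C-:5]([CH:2]=[CH2:6])[N+:9](C)=[CH2:8])c1`

C8-C6 is the bond that has to be made in `COc1cccc([C-:5]([CH:2]=[CH2:6])[N+:9](C)=[CH2:8])c1>>COc1cccc([C:5]2=[CH:2][CH2:6][CH2:8][N:9]2C)c1`, and the drawing breaks none. N9-C8 drops to a single bond. C2-C6 drops to a single bond. C5-C2 rises to a double bond.

On the left, C5 bears the formal negative charge and three substituents: the methoxyphenyl ring, N9 and the vinyl group, whose inner carbon is C2 and whose terminal methylene is C6. N9 bears the formal positive charge, a methyl group and the methylene carbon C8, to which it is drawn doubly bonded. On the right both formal charges are gone. The product contains a five-membered ring with one nitrogen atom in it. Going round that ring one meets C5, C2, C6, C8 and N9. C6 and C8 are methylene groups there, C2 keeps its one hydrogen, and the methoxyphenyl ring and the methyl group stay on C5 and N9. As drawn, from left to right, this step is a 1,5-electrocyclisation of a C-vinyl azomethine ylide.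

Two matters of convention come next, one for energies and one for bonds. Barriers are counted from the minimum at the reactant end of the path; unless something else is named they are given in electronic energy, in the gas phase, at B3LYP-D3(BJ)/def2-SVP. Bond orders are Wiberg bond orders in the IAO basis. The bond to follow is C8-C6. Along the path the bonds change in one stage.

Where does the transition state lie? The transition state lies at 30% of the stretch of the path in which the bonds change.

Which distance and bond order does C8-C6 have at that place? At 30% of the stretch of the path in which the bonds change the electronic energy at B3LYP-D3(BJ)/def2-SVP in the gas phase is 8.0 kcal/mol above the minimum at the reactant end of the path, with C8-C6 at 2.46 Å (bond order 0.41).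

And how high is the barrier that the step has to pass? The calculation gives a barrier of 8.0 kcal/mol in electronic energy above the minimum at the reactant end of the path at B3LYP-D3(BJ)/def2-SVP in the gas phase. Beside it stands a barrier of 6.9 kcal/mol in electronic energy above the minimum at the reactant end of the path at ωB97M-V/def2-TZVP//B3LYP-D3(BJ)/def2-SVP in the gas phase.

How far has the bond change come at the transition state? Judged by how far the bond change has come at the transition state, 30% (under 40% early, over 60% late), the transition state is early; the per cent of the stretch says where it lies on the way, which is another measure.

At which place on the stretch has C8-C6 reached the middle of its change? C8-C6 is half changed at 45% of the stretch of the path in which the bonds change.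

Look again at C8 and C6: at 48% of the stretch of the path in which the bonds change the electronic energy at B3LYP-D3(BJ)/def2-SVP in the gas phase is 5.0 kcal/mol above the minimum at the reactant end of the path, with C8-C6 at 2.27 Å (bond order 0.62).

Then look at C8-C6 once more: at 100% of that stretch the energy is -31.3 kcal/mol, with C8-C6 at 1.71 Å (bond order 0.96).

The point at 100% of that stretch is not the path's end: its energy stands 10.0 kcal/mol above the minimum at the product end of the path. For the step as drawn, the calculation finds a -41.3 kcal/mol reaction energy in electronic energy between the minima at the two ends of the path at B3LYP-D3(BJ)/def2-SVP in the gas phase.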